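You asked: which bonds change in `CC[S@:4](=O)C(OC)OC.C[C:7](=[O:1])[O:9][OH:6]>>CC[S@:4](=O)(C(OC)OC)=[O:6].C[C:7]([OH:1])=[O:9]`, and what barrier does this step have?

Two bonds have to be made, S4-O6 and H6-O1, and two have to be broken, O6-H6 and O6-O9. As drawn, from left to right, this step is an oxidation of a sulfoxide to a sulfone by a peracid. The barrier is computed for the neutral sulfoxide and the neutral peracid in the gas phase, so it gives no rate, and this step alone does not show how a sulfoxide compares with its sulfide.

Now go through the two molecules slowly, beginning with the sulfoxide `CC[S@:4](=O)C(OC)OC`. S4 carries an ethyl group, an oxygen joined by a double bond, and a carbon that bears two methoxy groups and one hydrogen, and the drawing gives S4 a defined configuration. The peracid `C[C:7](=[O:1])[O:9][OH:6]` is a chain: a methyl group on C7, a double bond from C7 to O1, a single bond from C7 to O9, then O9 joined to O6, and the former H6 at the end on O6. S4 takes O6 from this chain, and H6 passes from O6 to O1, an oxygen of the same molecule. C7-O1 drops to a single bond, and O9-C7 rises to a double bond. In the sulfone `CC[S:4](=O)(=[O:6])C(OC)OC`, S4 now bears O6 as a second doubly bonded oxygen, and in the acid `C[C:7](=[O:9])[OH:1]`, O1 bears the former H6.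

The two barriers told here count from the separated molecules; in this class two molecules meet at the saddle point; all at B3LYP-D3(BJ)/def2-SVP, geometries and harmonic frequencies too, as ideal gases at 298.15 K and 1 atm each. To the electronic barrier are added the changes in zero-point energy and thermal enthalpy and the entropy term, which is minus the temperature times the change in entropy. This step's barrier is 4.0 kcal/mol in electronic energy and 14.9 kcal/mol in free energy: a correction of +10.9 kcal/mol. By itself the entropy term is +10.8 kcal/mol: two molecules that moved freely are one unit at the saddle point, and that motion is now vibration. 53 of this class's steps give a median correction of +11.0 kcal/mol; their middle four fifths span +10.4 kcal/mol to +11.7 kcal/mol; the step told here lies inside that range. For a further step of the class: its electronic barrier plus 11.0 kcal/mol, margin 0.7 kcal/mol: enough in at least four of five counted steps. Checked on this step itself: 15.0 kcal/mol from the rule, 14.9 kcal/mol from the calculation, a distance of 0.1 kcal/mol, inside the margin. B3LYP-D3(BJ)/def2-SVP puts this step's electronic barrier too low. On the same geometries ωB97M-V/def2-TZVP gives this step an electronic barrier of 18.7 kcal/mol, though it may overshoot there.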